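What has to change in `CCC[C:3]1=[CH:4][CH2:1][CH2:7]1>>CCC[C:3]([CH:4]=[CH2:1])=[CH2:7]`, and how high is the barrier to it?

The step drawn here, read from left to right, is an electrocyclic ring opening of a cyclobutene.

The one bond that has to be broken is C1-C7. No two atoms that stand apart in the reactant have to be joined, so what has to be made is double-bond character between neighbours: C1-C4 rises to a double bond and C3-C7 rises to a double bond, while C3-C4 drops to a single bond. That makes four bonds to keep an eye on, and all four belong to the ring of the reactant.

Now look at that ring as drawn. It has four carbons, running C3, C4, C1, C7 and back to C3. Its one double bond joins C3 and C4, and its other three bonds are single. C1-C7 is the ring bond opposite the double bond, with C1 attached to C4 and C7 attached to C3. C3 carries an unbranched propyl chain and no hydrogen. C4 carries one hydrogen. C1 and C7 are methylene carbons with two hydrogens each. The three carbons of the propyl chain bear no labels, and none of the chain's bonds is among those that change. Reactant and product are isomers, each with seven carbons and twelve hydrogens, and every hydrogen stays on its carbon.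

What is new in the product is an open chain in place of the ring: two double bonds, C1-C4 and C3-C7, linked through C3-C4, with C1 and C7 now methylene ends and the propyl chain on C3.

Electronic energies in the gas phase, barriers from the reactant at its lowest located minimum; both levels on geometries from B3LYP-D3(BJ)/def2-SVP.

From B3LYP-D3(BJ)/def2-SVP to ωB97M-V/def2-TZVP this step's barrier goes from 36.7 kcal/mol to 38.3 kcal/mol: by +1.6 kcal/mol.

The class's own record, 208 steps computed alike: a median move of +3.4 kcal/mol, eight of ten from +1.7 kcal/mol to +4.7 kcal/mol: this step lies under the lower end of that span.

A next step of this class computed alike: its barrier at B3LYP-D3(BJ)/def2-SVP plus the class's median, give or take 1.7 kcal/mol, is what to expect at ωB97M-V/def2-TZVP: it held in eight of ten or more of these steps.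

Tried on this step: 40.1 kcal/mol expected, 38.3 kcal/mol found at ωB97M-V/def2-TZVP: off by 1.8 kcal/mol, outside the allowance.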